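`C[C:3]1=[CH:4][C:1](=O)[C@:2]1(C)c1ccoc1`

A: Start with the four-membered ring. C1 bears the carbonyl oxygen, C2 carries a methyl group and a furan ring, C3 carries a methyl group, and C4 bears one hydrogen. The step as drawn is `C[C:3]1=[CH:4][C:1](=O)[C@:2]1(C)c1ccoc1>>C/[C:3]([CH:4]=[C:1]=O)=[C:2](/C)c1ccoc1`.

B: Which bonds change?

A: C1-C2 breaks. C1-C4 rises to a double bond, C3-C2 rises to a double bond, and C4-C3 drops to a single bond. The step drawn here, read from left to right, is an electrocyclic ring opening of a cyclobutenone to a vinylketene.

B: What would one expect for the climb from the structures alone?

A: The forecaster reasoned that the furan ring on C2 should donate into the developing pi system and lower the barrier below that of the parent ring. The two substituents on C2 should also raise the reactant energy and lower the barrier further.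

B: And the energy of the open form?

A: The forecaster judged a ketene to be a less stable unit than a conjugated ketone. It reasoned that the lost conjugation of the ring should work against the opening. Furan conjugation and the extra substitution should bring the step closer to thermoneutral, but the open form should still sit above the ring.

B: What does the calculation say?

A: Convention first: the level is ωB97M-V/def2-TZVP//B3LYP-D3(BJ)/def2-SVP in the gas phase and the energies are given in electronic energy, unless something else is named; a barrier is counted from the minimum at the reactant end of the path. This ring opening meets a 29.8 kcal/mol barrier in electronic energy above the minimum at the reactant end of the path at ωB97M-V/def2-TZVP//B3LYP-D3(BJ)/def2-SVP in the gas phase. On the height of the climb, the blind forecast of 27.0 kcal/mol for the barrier in electronic energy above the minimum at the reactant end of the path at ωB97M-V/def2-TZVP//B3LYP-D3(BJ)/def2-SVP in the gas phase was 2.8 kcal/mol too low.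

B: Add the vibrations. What comes first?

A: Zero-point energy comes first, and the saddle point then shows a 28.4 kcal/mol barrier in electronic energy with zero-point energy above the minimum at the reactant end of the path at ωB97M-V/def2-TZVP//B3LYP-D3(BJ)/def2-SVP in the gas phase.

B: Enthalpy?

A: The same saddle point shows a 28.3 kcal/mol barrier in enthalpy above the minimum at the reactant end of the path at ωB97M-V/def2-TZVP//B3LYP-D3(BJ)/def2-SVP in the gas phase.

B: Free energy?

A: The harmonic treatment gives a 28.6 kcal/mol barrier in free energy (harmonic, 1 atm) above the minimum at the reactant end of the path at ωB97M-V/def2-TZVP//B3LYP-D3(BJ)/def2-SVP in the gas phase. With the low modes handled the other way, the figure is a 28.5 kcal/mol barrier in free energy (low modes after Grimme, 1 atm) above the minimum at the reactant end of the path at ωB97M-V/def2-TZVP//B3LYP-D3(BJ)/def2-SVP in the gas phase.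

B: What is the standard state here?

A: The standard state of a dissolved species is the reference concentration to which its free energy is referred. On that footing the calculation has a 28.6 kcal/mol barrier in free energy (harmonic, 1 M) above the minimum at the reactant end of the path at ωB97M-V/def2-TZVP//B3LYP-D3(BJ)/def2-SVP in the gas phase. With the low modes handled the other way, it has a 28.5 kcal/mol barrier in free energy (low modes after Grimme, 1 M) above the minimum at the reactant end of the path at ωB97M-V/def2-TZVP//B3LYP-D3(BJ)/def2-SVP in the gas phase.

B: Now the same geometries at other levels.

A: Side by side, the barrier in electronic energy above the minimum at the reactant end of the path in the gas phase, always with the saddle point and the minima on both sides as optimised at B3LYP-D3(BJ)/def2-SVP, comes to 25.1 kcal/mol at B3LYP-D3(BJ)/def2-SVP, 23.9 kcal/mol at B3LYP-D3(BJ)/def2-TZVP, 31.5 kcal/mol at ωB97X-D/def2-SVP, 30.1 kcal/mol at ωB97X-D/def2-TZVP and 29.8 kcal/mol at ωB97M-V/def2-TZVP.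

B: And each shift against the geometry's own level?

A: With the basis set changed alone, in electronic energy in the gas phase, the change from B3LYP-D3(BJ)/def2-SVP to B3LYP-D3(BJ)/def2-TZVP//B3LYP-D3(BJ)/def2-SVP lowers the barrier, counted from the minimum at the reactant end of the path, by 1.2 kcal/mol. With the functional changed alone, in electronic energy in the gas phase, the change from B3LYP-D3(BJ)/def2-SVP to ωB97X-D/def2-SVP//B3LYP-D3(BJ)/def2-SVP raises the barrier, counted from the minimum at the reactant end of the path, by 6.4 kcal/mol. With both changed, in electronic energy in the gas phase, the change from B3LYP-D3(BJ)/def2-SVP to ωB97X-D/def2-TZVP//B3LYP-D3(BJ)/def2-SVP raises the barrier, counted from the minimum at the reactant end of the path, by 4.9 kcal/mol.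

B: Where does the step end?

A: The step ends with a 3.3 kcal/mol reaction energy in electronic energy between the minima at the two ends of the path at ωB97M-V/def2-TZVP//B3LYP-D3(BJ)/def2-SVP in the gas phase. It also shows a 0.6 kcal/mol reaction energy in electronic energy between the minima at the two ends of the path at B3LYP-D3(BJ)/def2-SVP in the gas phase. The blind forecast of 3.0 kcal/mol for the reaction energy in electronic energy between the minima at the two ends of the path at ωB97M-V/def2-TZVP//B3LYP-D3(BJ)/def2-SVP in the gas phase was 0.3 kcal/mol too low, which counts as a hit.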